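Two bonds are at stake in `c1c(C=C)ccc(OC(c2cc([c:1](cc2)[O-:4])N)=O)c1.[CH3:2][Cl:9]>>c1(ccc(cc1)OC(c1cc([c:1]([O:4][CH3:2])cc1)N)=O)C=C.[Cl-:9]`: O4-C2 forms and C2-Cl9 breaks. In the substrate O4 carries the negative charge and is bonded to ring carbon C1; C2 is the methyl carbon of the chloromethane, and in the products Cl9 is chloride. The drawing shows an SN2 attack on an alkyl halide by an aryloxide.

How high is the barrier of this step? A sceptic asks what that question needs: which kind of energy is meant, and what serves as zero? One saddle point can carry several numbers, each of them correct, and each has to be read with its conditions attached. The convention has to be fixed ahead of any figure: the zero is the separated molecules, with gas-phase electronic energy, unless noted. The neural network potential OrbMol v2 supplied both geometries and energies. On that convention this step has a barrier of 9.0 kcal/mol in electronic energy above the separate molecules. The path was followed from a single starting conformer.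

What does bare electronic energy leave out? It holds no vibrations at all, and the soft ones need a treatment of their own. The treatment of low modes after Grimme gives each vibration an entropy between that of a harmonic oscillator and that of a free rotor, closer to the rotor the softer the vibration, while zero-point energy and enthalpy stay harmonic. With those terms included, the saddle point shows a barrier of 20.5 kcal/mol in free energy (1 atm, 298 K, Grimme's treatment of low modes) above the separated molecules. The shift has a direction as well as a size: free energy instead of electronic energy raises the barrier counted from the separate molecules by 11.5 kcal/mol.

Now the zero. Do the molecules have to be taken apart for the count? The two partners also form a minimum of their own, held to each other, and that minimum is a second zero. In electronic energy the calculation assigns the saddle point a barrier of 17.0 kcal/mol in electronic energy above the two partners' complex. How far apart do the two zeros lie? Counting from the complex of the two partners instead of the isolated molecules adds 8.0 kcal/mol to the electronic barrier. For free energy the saddle point has a barrier of 18.8 kcal/mol in free energy above the partners' complex. The potential stands in for ωB97M-V/def2-TZVPD.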